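`CC(=O)[C:9]1=[CH:5][C@@H:3](c2ccccc2)[N:4]=[N:1][CH2:2]1`

The bonds that have to break are C3-N4 and C2-N1, in the reaction `CC(=O)[C:9]1=[CH:5][C@@H:3](c2ccccc2)[N:4]=[N:1][CH2:2]1>>CC(=O)[C:9](/[CH:5]=[CH:3]\c1ccccc1)=[CH2:2].[N:4]#[N:1]`.

As drawn, from left to right, this step is a retro-Diels-Alder loss of dinitrogen from a 3,6-dihydropyridazine to a diene.

What is the reactant? It is a six-membered ring of four carbons and two nitrogens: C9, C5, C3, N4, N1 and C2, closed by the bond between C2 and C9. Inside the ring, C5 and C9 are joined by a double bond, and N1 and N4 by another; the remaining ring bonds are single.

What sits at the atoms that take part? C3 bears a phenyl group and one hydrogen, and it is the one stereocentre of the molecule, drawn with a defined configuration. C2 is a methylene carbon between N1 and C9. C5 bears one hydrogen. C9 bears the acetyl group. N1 and N4 bear nothing beyond their ring bonds.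

Does any new link form between atoms that stood apart? None does: the two bonds that break are the ones tying the nitrogens to carbon, and every other change falls on a pair of atoms already bonded.

What happens to those pairs? C3-C5 rises to a double bond, C9-C2 rises to a double bond, and C5-C9 drops to a single bond. N1-N4 rises to a triple bond, and these two atoms leave as dinitrogen.

What remains of the ring? An open-chain diene. C2 is now a methylene end, and C3 has ceased to be a stereocentre; as drawn, its phenyl group stands cis to C9 across the new double bond.

Barriers from the reactant at its lowest located minimum, in electronic energy, in the gas phase, on geometries optimised at B3LYP-D3(BJ)/def2-SVP.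

7.4 kcal/mol at B3LYP-D3(BJ)/def2-SVP, 6.0 kcal/mol at B3LYP-D3(BJ)/def2-TZVP: this step's barrier moves by -1.4 kcal/mol between the two.

That move has a median of -1.7 kcal/mol in its class (326 steps computed alike) and runs from -2.0 kcal/mol to -1.2 kcal/mol in eight of ten: this step lies inside that span.

In eight of ten or more of these steps the class's median, added to the barrier at B3LYP-D3(BJ)/def2-SVP, gave the barrier at B3LYP-D3(BJ)/def2-TZVP to within 0.5 kcal/mol: on a next step of the class computed alike allow for that much.

This step's own sum, 5.7 kcal/mol, misses its barrier at B3LYP-D3(BJ)/def2-TZVP by 0.3 kcal/mol: within the allowance.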